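Put yourself in the forecaster's seat, with nothing but two drawings in front of you. The forecaster thought at once of a three-three sigmatropic shift through a ring of the reacting atoms. Before we go on with that reasoning, read the structures yourself. The reactant is `CN(C)[C:6]([O:4][C@H:3](C#N)[CH:8]=[CH2:1])=[CH2:9]` and the product is `CN(C)[C:6](=[O:4])[CH2:9][CH2:1]/[CH:8]=[CH:3]/C#N`. What has to happen? C9-C1 forms between the two methylene ends. O4-C3 breaks. C6-O4 rises to a double bond, and C3-C8 rises to a double bond as well. C9-C6 drops to a single bond, and so does C8-C1. The dimethylamino group stands on C6 and the cyano group stands on C3. The reacting atoms O4, C3, C8, C1, C9 and C6 close a ring of six at the saddle point, and the path we look at has that ring as a boat.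

Now back to the forecaster. The forecaster reasoned that the dimethylamino group would feed electron density toward the growing carbonyl group and so make the loosening of the carbon-oxygen bond cheaper than in a plain allyl vinyl ether. It reasoned that the cyano group would support the developing allyl fragment and would come into conjugation with the new double bond. From both effects it expected a long distance between the two carbon atoms that join and a clearly stretched carbon-oxygen distance. The boat was expected to cost extra energy over a chair, through eclipsing along the new bond and poorer overlap of the two fragments. The forecaster concluded that a barrier brought down by the amino group, with a boat penalty added, should be the right estimate. As for the position of the saddle point, the forecaster pictured it as balanced between the two sides, that is, central.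

So much for the view from the drawings. What does the geometry look like? Start with the carbon-carbon contact. The optimised saddle point has C9-C1 at 2.60 Å at the transition state, and the forecast of 2.35 Å for C9-C1 came out 0.25 Å too short. For scale, the finished bond is C9-C1 at 1.55 Å at the product end of the path. And the carbon-oxygen bond? It starts as O4-C3 at 1.43 Å at the reactant end of the path. At the saddle point the calculation finds O4-C3 at 1.87 Å at the transition state. The forecast of 2.05 Å for O4-C3 came out 0.18 Å too long.

Lengths are one way to look at a bond; bond orders are another. A word on conventions here: charges are IAO charges and bond orders are Wiberg bond orders in the IAO basis, at B3LYP-D3(BJ)/def2-SVP. The two bonds of the ring that are made and unmade appear as C9-C1 with a bond order of 0.23 at the transition state and O4-C3 with a bond order of 0.47. The other four bonds of the ring have moved too. You find C6-O4 with a bond order of 1.24 and C3-C8 with a bond order of 1.25. Next to them stand C9-C6 with a bond order of 1.45 and C8-C1 with a bond order of 1.63. How far along is that? C9-C1 has made 23% of its change in bond order, while O4-C3 has made 49% of its change in bond order. On average the two forming and breaking bonds stand at 36% of their change in bond order. On where the saddle point lies along the way: the blind forecast that the transition state would be central does not hold: the saddle point is early.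

Do the charges move with it? Look at the oxygen atom: it goes from O4 with a charge of -0.36 e at the reactant end of the path to O4 with a charge of -0.44 e at the transition state. Its partner goes from C3 with a charge of 0.07 e at the reactant end of the path to C3 with a charge of -0.03 e at the transition state.

Only now do we need energies. Here is how they are counted: unless something else is named, an energy here is an electronic energy with zero-point energy at ωB97M-V/def2-TZVP on geometries from B3LYP-D3(BJ)/def2-SVP in the gas phase, and a barrier is counted from the reactant at its lowest located minimum. Where does the reaction end up? The computed result is a reaction energy in electronic energy with zero-point energy between the separate, relaxed molecules of the two sides at ωB97M-V/def2-TZVP//B3LYP-D3(BJ)/def2-SVP in the gas phase that comes to -39.1 kcal/mol. Does a surrounding medium change the climb? In the polar case, going from the gas phase to the SMD (solvation model based on density) continuum model of acetonitrile at B3LYP-D3(BJ)/def2-SVP, in electronic energy, moves the barrier, counted from the reactant at its lowest located minimum, by 0.9 kcal/mol, which counts as about the same. And how high is the climb itself? For the boat path you get a barrier in electronic energy with zero-point energy above the reactant at its lowest located minimum at ωB97M-V/def2-TZVP//B3LYP-D3(BJ)/def2-SVP in the gas phase that comes to 22.8 kcal/mol. The blind forecast of 26.0 kcal/mol for the barrier in electronic energy with zero-point energy above the reactant at its lowest located minimum at ωB97M-V/def2-TZVP//B3LYP-D3(BJ)/def2-SVP in the gas phase came out 3.2 kcal/mol too high.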